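`s1c(ncc1)NC(c1c(N(C[CH:6]=[CH2:7])C(=O)C(O)=O)[c:1]ccn1)=O`

Which bonds change when the aryl radical carbon C1 meets the allyl group in the step `s1c(ncc1)NC(c1c(N(C[CH:6]=[CH2:7])C(=O)C(O)=O)[c:1]ccn1)=O>>[CH2:7]1[CH:6]CN(C(C(=O)O)=O)c2c(C(=O)Nc3nccs3)ncc[c:1]12`, and how high is its barrier?

C1 is the radical carbon of the pyridine ring. One ring neighbour of C1 is the carbon that bears the amide nitrogen, and the other is an unsubstituted ring carbon. That nitrogen carries the carboxycarbonyl group and the allyl group, whose methylene links it to C6. C6 is double-bonded to C7, the terminal carbon of the allyl group. The amide with the thiazole stands on the ring carbon on the far side of the nitrogen-bearing carbon. Read left to right, the step is a six-membered ring closure by an aryl radical on an allyl group.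

As drawn, C7-C1 forms, C7-C6 drops to a single bond, and no bond breaks. The product carries the radical on C6.

How long is the double bond in the reactant? The computation returns C7-C6 of length 1.32 Å at the path's reactant end. How far apart are C7 and C1 in the transition structure, and what has become of C7-C6 there? The computed structure has C7-C1 measuring 2.33 Å in the transition state, with C7-C6 at 1.34 Å in the transition state. The optimised structure on the other side has C7-C1 of length 1.50 Å at the path's end, beside C7-C6 of length 1.49 Å at the product end.

How high does the barrier lie, and how much energy does the step release? For the energies, gas-phase free energy (1 atm, 298 K, low modes treated after Grimme) is meant, measured from the minimum on the reactant side. The origin of the structures and energies is the neural network potential OrbMol v2. This step has a barrier of 4.2 kcal/mol. It comes with a reaction energy of -39.5 kcal/mol, from one end of the path to the other. One starting conformer stands behind the barrier. The potential aims to copy ωB97M-V with def2-TZVPD.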